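`CC[C:8](C(=O)OC)=[N+:6]=[N-:1].N#C[C:9](C#N)=[CH2:2]`

The labels C8, N6, N1, C2 and C9 mark the atoms whose bonds have to be made or changed in `CC[C:8](C(=O)OC)=[N+:6]=[N-:1].N#C[C:9](C#N)=[CH2:2]>>CC[C@@:8]1(C(=O)OC)[N:6]=[N:1][C:9](C#N)(C#N)[CH2:2]1`. The step drawn here, read from left to right, is a 1,3-dipolar cycloaddition of a diazo compound to an alkene. The diazo partner, `CC[C:8](=[N+:6]=[N-:1])C(=O)OC`, has three of these atoms in a row: C8, N6 and N1. C8 carries an ethyl group and a methyl ester group and is doubly bonded to N6; N6 bears the formal positive charge and is doubly bonded to the terminal N1, which bears the formal negative charge. The alkene, `[CH2:2]=[C:9](C#N)C#N`, has the double bond C2-C9 with two differently substituted ends: C9 carries two cyano groups, whereas C2 is a methylene end with two hydrogens. Two bonds form between the partners. C8-C2 forms between the substituted carbon of the diazo compound and the methylene end of the alkene. N1-C9 forms between the terminal nitrogen and the carbon with the cyano groups. C8-N6 drops to a single bond, and C2-C9 drops to a single bond. N6-N1 is drawn as a double bond on both sides of the arrow, and the formal charges drawn on N6 and N1 are gone in the product. No atom leaves either molecule. The product, `CC[C@:8]1(C(=O)OC)[CH2:2][C:9](C#N)(C#N)[N:1]=[N:6]1`, is a five-membered ring that holds both nitrogens and three carbons. C8 now bears the ethyl group, the ester group, N6 and C2, and is a stereocentre as drawn; C9 bears the two cyano groups, N1 and C2; C2 is a methylene link between them. Both barriers are electronic energies in the gas phase, counted from the separated molecules, on geometries from B3LYP-D3(BJ)/def2-SVP. From B3LYP/def2-SVP to B3LYP-D3(BJ)/def2-SVP this step's barrier goes from 12.7 kcal/mol to 3.2 kcal/mol: by -9.5 kcal/mol. Its class, 633 steps computed alike, has a median of -8.4 kcal/mol for that change, with eight of ten from -10.2 kcal/mol to -6.8 kcal/mol: this step lies inside that span. For a next step of this class computed alike: add the class's median to the barrier at B3LYP/def2-SVP and allow for 1.8 kcal/mol: so near the sum came to the barrier at B3LYP-D3(BJ)/def2-SVP in eight of ten or more of these steps. For this step the sum is 4.3 kcal/mol and the barrier at B3LYP-D3(BJ)/def2-SVP 3.2 kcal/mol: 1.1 kcal/mol apart, within the allowance.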